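For the reaction `[CH:7]#[N+:6][S-:3].c1coc([C:8]2=[CH:2]CCCC2)n1>>c1coc([C@@:8]23CCCC[C@@H:2]2[CH:7]=[N:6][S:3]3)n1`, which bonds change, and how high is the barrier of this step?

The bonds to be made are C7-C2 and S3-C8. No bond breaks outright. C7-N6 drops to a double bond and C2-C8 drops to a single bond.

The structures show where these changes come from. One partner, `[CH:7]#[N+:6][S-:3]`, is a chain of three heavy atoms: C7 carries one hydrogen and a triple bond to N6, N6 bears a formal positive charge, and S3 at the other end bears a formal negative charge. The other partner, `c1coc([C:8]2=[CH:2]CCCC2)n1`, is a six-membered carbocycle with one double bond, C2-C8. C2 carries one hydrogen, and C8 carries an oxazole ring, attached through the ring carbon that lies between oxygen and nitrogen.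

The ends of the chain are C7 and S3, and the ends of the double bond are C2 and C8. As drawn, C7 joins C2, the carbon with the hydrogen, and S3 joins C8, the carbon with the oxazole.

The product `[CH:7]1=[N:6][S:3][C@:8]2(c3ncco3)CCCC[C@H:2]12` is a bicycle: a five-membered ring holding one sulfur and one nitrogen, fused to the six-membered carbocycle. The new ring runs from C8 through C2, C7, N6 and S3 back to C8. C7 keeps its hydrogen and is double-bonded to N6, and the formal charges of the chain are gone. S3 now has two single bonds, to N6 and to C8. C8 has four neighbours, none of them hydrogen: S3, C2, a ring methylene and the oxazole carbon. C2 and C8 are both stereocentres as drawn. Both new bonds belong to one step, and the energy asked for is that of its saddle point.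

No structure was relaxed in a solvent: each number there rests on single points at the gas-phase geometries and is set against the gas phase; energies are electronic, at B3LYP-D3(BJ)/def2-SVP, the barrier counted from the complex of the two partners; 0.5 kcal/mol or less counts as about the same.

For this step the calculation finds a barrier of 16.3 kcal/mol in the gas phase.

The conductor-like model lowers the barrier by 1.6 kcal/mol in acetonitrile and lowers it by 0.8 kcal/mol in toluene.

SMD lowers the barrier by 1.9 kcal/mol in acetonitrile and lowers it by 0.2 kcal/mol in toluene: the second counts as about the same as in the gas phase.

For toluene SMD leaves the barrier 0.6 kcal/mol above the conductor-like model's, the larger of the two gaps between the models.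

The charges are IAO charges.

The labelled atoms are C7, N6 and S3 of the chain and C2 and C8 of the ring double bond, where C7-C2 and S3-C8 form, C7-N6 drops to a double bond and C2-C8 drops to a single bond.

Signs aside, the labelled atoms bear about as much charge at the transition state as at the reactant end of the path.

In every 100 steps computed alike whose labelled atoms bear about as much charge, signs aside, at the transition state, acetonitrile in the conductor-like model lowers the barrier in 46, raises it in 18 and leaves it about the same in 36: this step belongs to the 46 with the lower barrier; in SMD acetonitrile lowers this step's barrier.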